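Start with what is on the page. The tert-butyl member is drawn as `CC[CH:1]=[N+:4]=[N-:2].CC(C)(C)[C:9]#[C:3]C>>CC[C@H:1]1[N:4]=[N:2][C:9](C(C)(C)C)=[C:3]1C`. The diazo carbon C1 carries an ethyl group and one hydrogen, and the end nitrogen is N2. The alkyne has a methyl group on C3 and a tert-butyl group on C9. The acetoxymethyl member changes one thing, the group on C9: its alkyne is `C[C:3]#[C:9]COC(C)=O`, with a methylene joined to the ester oxygen. C1-C3 and N2-C9 are the new bonds, and they close a five-membered ring. The changed group therefore sits directly on an atom that gains a bond.

The forecaster reasoned that the acetoxymethyl group would pull electron density out of the triple bond. It thought that a lone methylene on C9 would leave the incoming nitrogen room. The forecaster expected the tert-butyl group to do the opposite on both counts, releasing electrons and placing three methyl groups against C9. Both effects should point the same way, so the forecaster expected the acetoxymethyl member to have the lower barrier. The forecaster also guessed a size for the gap.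

Energies are given in electronic energy at ωB97M-V/def2-TZVP//B3LYP-D3(BJ)/def2-SVP in the gas phase and a barrier is counted from the complex of the two partners, unless something else is named. On the order of the two members, the blind forecast that the acetoxymethyl member would have the lower barrier holds: the barrier in electronic energy above the complex of the two partners at ωB97M-V/def2-TZVP//B3LYP-D3(BJ)/def2-SVP in the gas phase for the tert-butyl member, 21.3 kcal/mol, is higher than that for the acetoxymethyl member, 20.1 kcal/mol. As for the size of the gap, the blind forecast of 2.5 kcal/mol for the gap by which the acetoxymethyl member would lie below the other, both barriers taken in electronic energy above the complex of the two partners at ωB97M-V/def2-TZVP//B3LYP-D3(BJ)/def2-SVP in the gas phase, came out 1.3 kcal/mol too large, which counts as a hit. Read from one member to the other, the barrier in electronic energy above the complex of the two partners at ωB97M-V/def2-TZVP//B3LYP-D3(BJ)/def2-SVP in the gas phase of the tert-butyl member lies 1.2 kcal/mol above that of the acetoxymethyl member.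

Now the transition states. A note on terms comes along with them: by bond order is meant the Wiberg bond order in the IAO basis, by charge the IAO charge, at B3LYP-D3(BJ)/def2-SVP. The search starts at the changed carbon and its new bond to N2. There, the two members are about the same in the N2-C9 distance, the charge on C1, the charge on N2 and the charge on C9, all at the transition state. The other new bond is C1-C3. The optimised structures show a C1-C3 distance of 2.28 Å at the transition state of the tert-butyl member and a C1-C3 distance of 2.25 Å at the transition state of the acetoxymethyl member. At C3, the alkyne carbon of that bond, the charge on C3 at the transition state of the acetoxymethyl member, -0.06 e, is more positive than that at the transition state of the tert-butyl member, -0.09 e. Along the path, the transition state is early in both members. For where the step ends, the reaction energy in electronic energy between the minima at the two ends of the path at ωB97M-V/def2-TZVP//B3LYP-D3(BJ)/def2-SVP in the gas phase for the acetoxymethyl member, -53.0 kcal/mol, and that for the tert-butyl member, -52.3 kcal/mol, are about the same.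

One more pair of numbers closes the comparison. The tert-butyl member shows a barrier for the tert-butyl member of 19.5 kcal/mol in electronic energy above the complex of the two partners at B3LYP-D3(BJ)/def2-SVP in the gas phase. The acetoxymethyl member shows a barrier for the acetoxymethyl member of 19.3 kcal/mol in electronic energy above the complex of the two partners at B3LYP-D3(BJ)/def2-SVP in the gas phase.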